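In `C=C/[CH:9]=[N+:6](/C)[O-:4]` the carbon C9 carries a vinyl group and a double bond to N6, and N6 bears a methyl group and the oxygen O4. In `C[C:1]#[C:5]C=O` the triple bond joins C1, which carries a methyl group, to C5, which carries an aldehyde group. The step as drawn is `C=C/[CH:9]=[N+:6](/C)[O-:4].C[C:1]#[C:5]C=O>>C=C[C@@H:9]1[N:6](C)[O:4][C:1](C)=[C:5]1C=O`.

What has to change? Two bonds form, C9-C5 and O4-C1. C9-N6 drops to a single bond. The product holds a ring of five atoms, and C1 and C5 remain joined, now by a double bond. As drawn, from left to right, this step is a 1,3-dipolar cycloaddition of a nitrone to an alkyne.

What could one foresee from these structures? The forecaster reasoned that the nitrone was the electron-rich partner and that the aldehyde made the alkyne the electron-poor one. The largest empty-orbital lobe was expected on C1, where O4 would bond. That matching should ease the barrier, while the methyl group on C1 and the vinyl group on C9 should each add to it. The forecaster reasoned that new sigma bonds would replace pi bonds and that the ring double bond would stay conjugated to the aldehyde. It reasoned that consuming the high-energy triple bond would release energy, and that the lost conjugation of the vinyl group and the new ring would temper this.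

How high is the barrier? What follows is electronic energy at ωB97M-V/def2-TZVP on geometries from B3LYP-D3(BJ)/def2-SVP in the gas phase, with each barrier counted from the separated molecules, wherever nothing else is named. The calculation finds a barrier of 8.8 kcal/mol at ωB97M-V/def2-TZVP//B3LYP-D3(BJ)/def2-SVP in the gas phase, in electronic energy, above the separated molecules. The blind forecast of 14.0 kcal/mol for the barrier in electronic energy above the separated molecules at ωB97M-V/def2-TZVP//B3LYP-D3(BJ)/def2-SVP in the gas phase turned out 5.2 kcal/mol too high.

From where is that climb counted? Two starting points offer themselves: the separated molecules and the complex that the partners form. The same saddle point carries a barrier of 17.5 kcal/mol at ωB97M-V/def2-TZVP//B3LYP-D3(BJ)/def2-SVP in the gas phase, in electronic energy, above the complex of the two partners. Counted from the complex of the two partners the barrier in electronic energy at B3LYP-D3(BJ)/def2-SVP in the gas phase is 12.1 kcal/mol higher than counted from the separated molecules. The depth of the complex is no sharp number here: in a double-zeta basis close partners borrow each other's basis functions, and that lowers both the complex and the transition state by a few kcal/mol against the separated molecules.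

What does the method do to one and the same saddle point? Level after level on the same structures (the saddle point and the minima on both sides, from B3LYP-D3(BJ)/def2-SVP), the barrier in electronic energy above the separated molecules in the gas phase reads 5.9 kcal/mol at B3LYP-D3(BJ)/def2-SVP, 13.1 kcal/mol at B3LYP/6-31G(d), 7.4 kcal/mol at PBE0-D3(BJ)/def2-TZVP, 11.9 kcal/mol at ωB97X-D/def2-TZVP and 8.8 kcal/mol at ωB97M-V/def2-TZVP. Taking these in turn, going from B3LYP-D3(BJ)/def2-SVP to B3LYP/6-31G(d)//B3LYP-D3(BJ)/def2-SVP, in electronic energy in the gas phase, raises the barrier, counted from the separated molecules, by 7.2 kcal/mol. In the same way, going from B3LYP-D3(BJ)/def2-SVP to PBE0-D3(BJ)/def2-TZVP//B3LYP-D3(BJ)/def2-SVP, in electronic energy in the gas phase, raises the barrier, counted from the separated molecules, by 1.5 kcal/mol. Likewise, going from B3LYP-D3(BJ)/def2-SVP to ωB97X-D/def2-TZVP//B3LYP-D3(BJ)/def2-SVP, in electronic energy in the gas phase, raises the barrier, counted from the separated molecules, by 6.0 kcal/mol.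

What happens once a continuum surrounds the molecules? The barrier, counted from the separated molecules, rises by 2.9 kcal/mol on the way from the gas phase into a conductor-like polarizable continuum model of acetonitrile, at B3LYP-D3(BJ)/def2-SVP, in electronic energy, and the barrier, counted from the separated molecules, rises by 3.0 kcal/mol on the way from the gas phase into the SMD (solvation model based on density) continuum model of acetonitrile, at B3LYP-D3(BJ)/def2-SVP, in electronic energy. For the other medium, the barrier, counted from the separated molecules, rises by 1.6 kcal/mol on the way from the gas phase into a conductor-like polarizable continuum model of toluene, at B3LYP-D3(BJ)/def2-SVP, in electronic energy, and the barrier, counted from the separated molecules, rises by 2.2 kcal/mol on the way from the gas phase into the SMD (solvation model based on density) continuum model of toluene, at B3LYP-D3(BJ)/def2-SVP, in electronic energy.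

Where does the step lead? The path has a reaction energy of -45.2 kcal/mol at ωB97M-V/def2-TZVP//B3LYP-D3(BJ)/def2-SVP in the gas phase, in electronic energy, between the minima at the two ends of the path. The path also has a reaction energy of -38.7 kcal/mol at B3LYP-D3(BJ)/def2-SVP in the gas phase, in electronic energy, between the minima at the two ends of the path. The two sides have a reaction energy of -53.4 kcal/mol at ωB97M-V/def2-TZVP//B3LYP-D3(BJ)/def2-SVP in the gas phase, in electronic energy, between the separate, relaxed molecules of the two sides. The blind forecast of -40.0 kcal/mol for the reaction energy in electronic energy between the separate, relaxed molecules of the two sides at ωB97M-V/def2-TZVP//B3LYP-D3(BJ)/def2-SVP in the gas phase turned out 13.4 kcal/mol too high.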